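`C[C@@:9]1([CH:2]=O)[CH:5]=[CH:1][CH:6]=[C:8]1C1CCCC1>>C[C:9]1=[C:8](C2CCCC2)[CH:6]=[CH:1][C@H:5]1[CH:2]=O`

`C[C@:9]1([CH:2]=O)[CH:5]=[CH:1][CH:6]=[C:8]1c1ccncc1>>C[C:9]1=[C:8](c2ccncc2)[CH:6]=[CH:1][C@@H:5]1[CH:2]=O`

Taken from left to right as drawn, the one reaction is a [1,5]-sigmatropic shift of an acyl group around a cyclopentadiene ring and so is the other.

In both the cyclopentyl member and the 4-pyridyl member, a five-membered carbon ring of C9, C5, C1, C6 and C8 carries a methyl group on C9 and a formyl group whose carbon is C2. On the left-hand side of each reaction, C9 bears both the methyl group and the formyl group, and C5 bears a hydrogen. On the right-hand side, C9 bears the methyl group alone, and C5 bears the formyl group as well as its hydrogen. The new bond C2-C5 forms, and C2-C9 breaks. C9-C8 rises to a double bond, as does C1-C6. C5-C1 drops to a single bond, as does C6-C8. The one group changed from member to member is the substituent on C8: a cyclopentyl group in the cyclopentyl member, a 4-pyridyl group in the 4-pyridyl member. On each side it sits on C8, an atom of two of the bonds that change order. On the left-hand side C8 is next to C9, the atom bearing C2. On the right-hand side C9 stands between C8 and C5, the atom bearing C2.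

A reaction energy is, for both members, the difference between the reactant and the product, each at its lowest located minimum, left-hand side subtracted from right-hand side; lower means more negative or less positive, and a lower member is named only where the two differ by more than 1.0 kcal/mol; neither the kind of energy nor the medium changes: each number is an electronic reaction energy in the gas phase; structures are not part of the comparison: reactants and products are those optimised at B3LYP-D3(BJ)/def2-SVP for both levels.

At B3LYP-D3(BJ)/def2-SVP, 0.1 kcal/mol is computed as the reaction energy of the cyclopentyl member, 1.2 kcal/mol as that of the 4-pyridyl member: a difference of 1.1 kcal/mol, and the cyclopentyl member lies lower.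

The reaction energies at ωB97M-V/def2-TZVP are -0.1 kcal/mol (the cyclopentyl member) and 0.4 kcal/mol (the 4-pyridyl member); the two differ by 0.5 kcal/mol: too close to call.

On paper, the 4-pyridyl member's reaction forwards and the cyclopentyl member's backwards add up to an exchange, whose energy is the 4-pyridyl member's reaction energy less the cyclopentyl member's.

From B3LYP-D3(BJ)/def2-SVP to ωB97M-V/def2-TZVP, -0.2 kcal/mol is the shift of the cyclopentyl member's reaction energy and -0.8 kcal/mol that of the 4-pyridyl member's; that takes the difference from +1.1 kcal/mol to +0.5 kcal/mol: a change of 0.6 kcal/mol.

In this class, where 155 pairs of 129 reactions are counted, a reaction energy shifts by 0.6 kcal/mol in the median, a difference by 0.3 kcal/mol (sizes only); eight in ten differences change by 0.7 kcal/mol at most; a lower member is named at B3LYP-D3(BJ)/def2-SVP in 78 pairs; at ωB97M-V/def2-TZVP that member stays lower in 60, gives way in none, and the call is too close in 18; this pair is part of that count.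

For a pair of the class that was not counted, the difference at B3LYP-D3(BJ)/def2-SVP is kept as the estimate at ωB97M-V/def2-TZVP, with 0.7 kcal/mol either way covering eight cases out of ten; of the 78 ranked pairs the ranking survives in 60; for a single reaction energy the median shift is 0.6 kcal/mol, two times the difference's 0.3 kcal/mol or more; what is measured is the change of level, not the error of either level.

Carried over unchanged, this pair's difference would be off by 0.6 kcal/mol, within the 0.7 kcal/mol allowed; at B3LYP-D3(BJ)/def2-SVP the lower reaction energy belongs to the cyclopentyl member; at ωB97M-V/def2-TZVP the call is too close.

How often such an estimate holds was counted on some computed cases of the class; for further cases it may hold less often.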